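`C[N:1]1[C:8](=O)[CH2:6][C@:7]1(C)c1cccc(Cl)c1`

C6-C8 and C7-N1 are the two bonds that have to break in `C[N:1]1[C:8](=O)[CH2:6][C@:7]1(C)c1cccc(Cl)c1>>C[N:1]=[C:8]=O.C[C:7](c1cccc(Cl)c1)=[CH2:6]`. The step drawn here, read from left to right, is a [2+2] cycloreversion of a beta-lactam to an alkene and an isocyanate.

Reading the drawing the way a synthetic chemist does, N1, C8, C6 and C7 make up a four-membered ring. N1 carries a methyl group, C8 carries the carbonyl oxygen, C6 is the ring's methylene, and C7 carries a methyl group and the chlorophenyl group. Cut the two bonds and the ring comes apart into two molecules. N1 and C8 leave as the isocyanate, and N1-C8 rises to a double bond. C6 and C7 leave as the alkene, and C6-C7 rises to a double bond. C7 is drawn with a set configuration in the ring, and in the alkene that stereocentre is gone. No outside reagent appears on either side of the arrow.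

That much comes from the drawing. Two questions remain open. How high is the saddle point between the ring and the two molecules? And how much does that number depend on the level used for the energy, with the structures left alone?

The saddle point and the minima on both sides were optimised at B3LYP-D3(BJ)/def2-SVP. The levels ωB97X-D/6-311+G(d,p) and ωB97X-D/def2-TZVP are single points on those geometries. Energies are given in electronic energy at B3LYP-D3(BJ)/def2-SVP in the gas phase and a barrier is counted from the reactant at its lowest located minimum, unless something else is named.

In the calculation, the ring faces a barrier of 46.3 kcal/mol above the reactant at its lowest located minimum, in electronic energy at B3LYP-D3(BJ)/def2-SVP in the gas phase. The first single point gives a barrier of 52.7 kcal/mol above the reactant at its lowest located minimum, in electronic energy at ωB97X-D/6-311+G(d,p)//B3LYP-D3(BJ)/def2-SVP in the gas phase for the same saddle point. The second single point returns a barrier of 52.5 kcal/mol above the reactant at its lowest located minimum, in electronic energy at ωB97X-D/def2-TZVP//B3LYP-D3(BJ)/def2-SVP in the gas phase.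

Now the two ends of the step. How far apart do the ring and the two separate molecules lie? Computed for the same levels in the same order, the step has a reaction energy of 18.1 kcal/mol between the separate, relaxed molecules of the two sides, in electronic energy at B3LYP-D3(BJ)/def2-SVP in the gas phase. The first single point assigns it a reaction energy of 20.7 kcal/mol between the separate, relaxed molecules of the two sides, in electronic energy at ωB97X-D/6-311+G(d,p)//B3LYP-D3(BJ)/def2-SVP in the gas phase. The second comes out with a reaction energy of 18.5 kcal/mol between the separate, relaxed molecules of the two sides, in electronic energy at ωB97X-D/def2-TZVP//B3LYP-D3(BJ)/def2-SVP in the gas phase.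

Back to the barrier, and to the question of how much the number depends on the level. Going from B3LYP-D3(BJ)/def2-SVP to ωB97X-D/6-311+G(d,p)//B3LYP-D3(BJ)/def2-SVP, in electronic energy in the gas phase, raises the barrier, counted from the reactant at its lowest located minimum, by 6.4 kcal/mol. Going from B3LYP-D3(BJ)/def2-SVP to ωB97X-D/def2-TZVP//B3LYP-D3(BJ)/def2-SVP, in electronic energy in the gas phase, raises the barrier, counted from the reactant at its lowest located minimum, by 6.2 kcal/mol.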